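The forecaster could see the structures, the bonds that change, the level and the medium, but it could see no number of the calculation. The step as drawn is `O=[CH:6][C@@H:4]1[NH:2][CH2:1]1>>[NH:2]=[CH2:1].O=[C:6]=[CH2:4]`. The reactant `O=[CH:6][C@H:4]1[CH2:1][NH:2]1` holds a three-membered ring with one nitrogen. The ring atoms are C1, N2 and C4. C4 bears a formyl group whose carbon is C6 and whose hydrogen is H6. C4-C1 and C4-N2 break, C6-H6 breaks and C4-H6 forms; C1-N2 rises to a double bond and C6-C4 gains double-bond character. The two products are `C=N` and `C=C=O`.

From these structures the forecaster reasoned that C4 would lose both ring bonds in a single event. C1 and N2 would then pair up, and C4 would be stranded as a carbene-like carbon bearing the formyl group. The forecaster argued that opening the small ring would not pay for such a divalent carbon. The shift of H6 from C6 to C4 was thought to rescue the system only once C4 was largely detached. The forecaster concluded that the transition state would be late, on the product side of the ring opening. C4-C1 and C4-N2 should be stretched beyond bonding distance there, and the imine should already be forming. H6 should sit partway along, bridging C4 and C6 and standing closer to C6 than to C4. The forecaster judged that neither the formyl group nor the nitrogen lone pair would lower the cost much. The forecaster expected the barrier to pay for that divalent carbon.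

The height of the climb comes next, and with it a convention: barriers are counted from the minimum at the reactant end of the path; unless something else is named they are given in electronic energy, in the gas phase, at ωB97M-V/def2-TZVP//B3LYP-D3(BJ)/def2-SVP. For this step, the barrier in electronic energy above the minimum at the reactant end of the path in the gas phase, always with the saddle point and the minima on both sides as optimised at B3LYP-D3(BJ)/def2-SVP, comes to 73.9 kcal/mol at B3LYP-D3(BJ)/def2-SVP, 80.8 kcal/mol at M06-2X/def2-TZVP and 76.5 kcal/mol at ωB97M-V/def2-TZVP. The blind forecast of 68.0 kcal/mol for the barrier in electronic energy above the minimum at the reactant end of the path at ωB97M-V/def2-TZVP//B3LYP-D3(BJ)/def2-SVP in the gas phase came out 8.5 kcal/mol too low. The overall step comes with an 8.9 kcal/mol reaction energy in electronic energy between the minima at the two ends of the path at ωB97M-V/def2-TZVP//B3LYP-D3(BJ)/def2-SVP in the gas phase.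

The saddle point carries a single imaginary frequency of 755i cm-1. Of the stretching of the four forming and breaking bonds in the imaginary mode, C4-H6 makes up 64%. The forming bond shows a C4-H6 distance of 1.63 Å at the transition state, against a C4-H6 distance of 1.09 Å at the product end of the path. The blind forecast of 1.40 Å for C4-H6 at the transition state came out 0.23 Å too short. The breaking bond to the same hydrogen shows a C6-H6 distance of 1.23 Å, against a C6-H6 distance of 1.12 Å at the reactant end of the path. The blind forecast of 1.30 Å for C6-H6 at the transition state came out 0.07 Å too long, which counts as a hit. The two ring bonds at C4 start from a C4-C1 distance of 1.51 Å at the reactant end of the path and a C4-N2 distance of 1.46 Å. The saddle point has a C4-C1 distance of 2.18 Å at the transition state and a C4-N2 distance of 2.40 Å.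

For the electronic side of the same structure, by bond order is meant the Wiberg bond order in the IAO basis, by charge the IAO charge, at B3LYP-D3(BJ)/def2-SVP. The two ring bonds stand at a bond order of 0.24 for C4-C1 at the transition state and a bond order of 0.18 for C4-N2. The hydrogen in transit has a bond order of 0.25 for C4-H6 and a bond order of 0.59 for C6-H6. The two bonds that gain order stand at a bond order of 1.53 for C6-C4 and a bond order of 1.77 for C1-N2. On the ring side, C4-C1 has made 74% of its change in bond order, and C4-N2 has made 82% of its change in bond order. On the hydrogen side, C4-H6 has made 27% of its change in bond order, and C6-H6 has made 35% of its change in bond order. On average the four forming and breaking bonds stand at 55% of their change in bond order. The blind forecast that the transition state would be late does not hold: the saddle point is central.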